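The (trimethylsilyl)methyl member: `C[C:1]#[C:6]C.C[Si](C)(C)C[S:2][OH:3]>>C[Si](C)(C)C[S@:2](/[C:6](C)=[CH:1]/C)=[O:3]`. The pentafluorophenyl member: `C[C:1]#[C:6]C.Fc1c(F)c(F)c([S:2][OH:3])c(F)c1F>>C/[CH:1]=[C:6](\C)[S@:2](c1c(F)c(F)c(F)c(F)c1F)=[O:3]`.

As drawn, from left to right, either reaction is a syn addition of a sulfenic acid to an alkyne over five centres, giving the vinyl sulfoxide.

Both reactions share the same alkyne, a chain of four carbons with the triple bond C1-C6 in its middle and one methyl group on each of C1 and C6. Both also share the reacting core of the partner, a sulfenic acid: sulfur S2 carries a hydroxyl group, made up of O3 and H3, and one further substituent. Two bonds form and one breaks. O3-H3 breaks, C1-H3 forms at one alkyne carbon, and C6-S2 forms at the other. C1-C6, a triple bond in the alkyne, is a double bond in the product, and the sulfur-oxygen bond, single in the acid, is drawn double there. The one group that changes is the substituent on S2, an atom that gains a bond. In the (trimethylsilyl)methyl member, a methylene carbon is bonded to S2 and bears a silicon atom with three methyl groups, which places silicon two bonds from S2. In the pentafluorophenyl member, a ring of six carbons is bonded to S2 through one ring carbon, and each of the remaining five ring carbons bears a fluorine atom. Each product is a vinyl sulfoxide: S2 bears O3, its substituent and the alkenyl carbon C6, C6 keeps its methyl group, and C1 bears the former H3 and its methyl group.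

A barrier means, for both members, the height above the separated molecules; gaps of 1.0 kcal/mol or less are left uncalled; the numbers compared are barriers at B3LYP-D3(BJ)/def2-SVP in the gas phase; one set of geometries, from B3LYP-D3(BJ)/def2-SVP, serves both kinds of energy, and the harmonic frequencies come from there too; 298.15 K and 1 atm, ideal gas, are the conditions of the free energies; from two separated molecules a barrier in free energy also counts the free motion that is lost when the two move as one at the saddle point, which the electronic energy leaves out. For the (trimethylsilyl)methyl member the barrier in electronic energy is 9.3 kcal/mol, for the pentafluorophenyl member it is 12.9 kcal/mol; the gap is 3.6 kcal/mol, and the lower barrier is the (trimethylsilyl)methyl member's. In free energy the barrier is 20.4 kcal/mol for the (trimethylsilyl)methyl member and 23.2 kcal/mol for the pentafluorophenyl member: the two lie 2.8 kcal/mol apart, and the (trimethylsilyl)methyl member has the lower barrier. Between electronic energy and free energy the two barriers move by +11.1 kcal/mol (the (trimethylsilyl)methyl member) and +10.3 kcal/mol (the pentafluorophenyl member); with its sign, as the pentafluorophenyl member's barrier less the (trimethylsilyl)methyl member's, the gap reads +3.6 kcal/mol and then +2.8 kcal/mol: a move of 0.8 kcal/mol. Over 274 counted pairs, made of 197 reactions of this class, a gap moves by 0.3 kcal/mol in the median where a barrier moves by 10.3 kcal/mol (sizes alone), and by 0.7 kcal/mol or less in eight pairs of ten; of the 119 pairs whose gap is called in electronic energy, the order in free energy is the same in 101, the reverse in none and too close to call in 18; this pair is among those counted. Where a further pair of the class comes in, the gap in free energy is usually found within 0.7 kcal/mol of the gap in electronic energy; the barriers themselves move at least twice as far: 10.3 kcal/mol in the median against 0.3 kcal/mol; none of these numbers says how accurate the harmonic treatment is. Worked on this pair: a move of 0.8 kcal/mol, beyond the allowance of 0.7 kcal/mol; the order of the two holds, with the (trimethylsilyl)methyl member the lower in electronic energy as in free energy.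

How often such an estimate holds was counted on some computed cases of the class; for further cases it may hold less often.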